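`[H]/N=C\[C:1](=O)[O:2][CH2:9][CH2:7]O`

The bonds to settle are C7-C1, C9-C7, C1-O2 and C9-O2, all in `[H]/N=C\[C:1](=O)[O:2][CH2:9][CH2:7]O>>[O:2]=[CH2:9].[H]/N=C\[C:1](=O)[CH2:7]O`. In this step, as in every member of its class, a carbon-carbon bond forms, a carbon-carbon bond breaks, a carbon-oxygen bond breaks and a carbon-oxygen single bond becomes a double bond; the members are steps that start from one molecule, all from two public data sets and recomputed here. Membership goes by the changing bonds and by which of them share an atom, not by what else the molecule bears; the largest member has 10 non-hydrogen atoms. The reactant is a single molecule, an ester of ethylene glycol, and no atom in it carries a formal charge. C1 is the ester carbonyl carbon: it bears the carbonyl oxygen, the ester oxygen O2 and a carbon that is double-bonded to a nitrogen with one hydrogen on it. O2 links C1 to C9, a methylene carbon. C9 is bonded to C7, a second methylene carbon, and C7 carries the hydroxyl group of the glycol part. C1 and C7 are unbonded in the reactant, with O2 and C9 between them. In this step C7-C1 forms, C9-C7 breaks and C1-O2 breaks, while C9-O2 rises to a double bond. At the saddle point the reacting atoms C1, O2, C9 and C7 form a ring of four atoms. One product is formaldehyde, `[CH2:9]=[O:2]`, made of C9, its two hydrogens and O2. The other, `[H]/N=C\[C:1](=O)[CH2:7]O`, is a ketone: C1 now bears the carbonyl oxygen, the carbon of the imine and C7, and C7 bears the hydroxyl group. Gas phase, electronic energies, barriers from the minimum at the reactant end of the path; the geometries come from B3LYP-D3(BJ)/def2-SVP. The barrier of this step: 96.8 kcal/mol at M06-2X/def2-TZVP; 96.1 kcal/mol at ωB97M-V/def2-TZVP; the move, -0.7 kcal/mol. Its class, 107 steps computed alike, has a median of -1.2 kcal/mol for that change, with eight of ten from -2.2 kcal/mol to 0.0 kcal/mol: this step lies inside that span. For a next step of this class computed alike, add the class's median to its barrier at M06-2X/def2-TZVP and allow 1.2 kcal/mol either way for the barrier at ωB97M-V/def2-TZVP: it held in eight of ten or more of these steps. If nothing is added, this step's barrier at M06-2X/def2-TZVP is 0.7 kcal/mol off the one at ωB97M-V/def2-TZVP; the sum with the median, 95.6 kcal/mol, is 0.5 kcal/mol off, within the allowance. The 107 steps counted include this step.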